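The forecaster could see the two drawn structures, the list of bonds that change, and the method by which the answer was to be obtained; it could see no energy, no distance and no bond order. The step is `CC[CH2:2][O+:9]=[C-:1]N>>CC[CH2:2][C:1](N)=[O:9]`. In the reactant `CC[CH2:2][O+:9]=[C-:1]N` the propyl chain is attached through C2 to O9, and O9 is drawn with a formal positive charge and a double bond to C1, which carries a formal negative charge and the amino group. In the product `CC[CH2:2][C:1](N)=[O:9]` the same carbon C2 is attached to C1. Between the two drawings C2-O9 breaks and C2-C1 forms. The three reacting atoms make a ring of three at the transition state.

From these drawings the forecaster reasoned that the reactant is better pictured as a carbene centre at C1 fed by the lone pairs of both neighbours. The forecaster argued that the amino group would make this centre a reluctant acceptor of the migrating group. It reasoned that the shift would have to pay for disturbing that donation. The forecaster judged that an alkyl carbon should be a poor migrating group, and it thought the ethyl substituent on C2 would help only slightly. The forecaster concluded that the barrier should stand above that of rearrangements of unstabilised carbenes, though it expected the step to remain accessible at high temperature. For the geometry, the forecaster pictured C2 bridging O9 and C1, with the old bond expected to be stretched but not cut and the new bond expected to be the longer of the two. The forecaster expected a strongly exothermic step, but it reasoned that the constraints of the bridged arrangement would keep the transition state central.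

Geometry comes before energy. The calculation gives a C2-O9 distance of 1.43 Å in the reactant as the data set optimised it and a C2-C1 distance of 1.52 Å in the product as the data set optimised it, the two ordinary bonds against which the bridged structure can be set. For the saddle point the calculation gives lengths of 1.82 Å for C2-O9 and 1.87 Å for C2-C1 at the transition state. To describe the bonding there, bond orders are Wiberg bond orders in the IAO basis and charges are IAO charges, at B3LYP-D3(BJ)/def2-SVP on the data set's geometries. The calculation then gives a C2-O9 bond order of 0.41 at the transition state and a C2-C1 bond order of 0.51, beside a C1-O9 bond order of 1.42. On how far each has come: C2-O9 stands at 59% of its change in bond order, and C2-C1 stands at 53% of its change in bond order. As a single figure, on average the two forming and breaking bonds stand at 56% of their change in bond order. The charges of the three ring atoms can be set side by side as well. The calculation gives -0.05 e on C1 in the reactant as the data set optimised it and -0.31 e on O9. For the bridged structure it gives 0.10 e on C1 at the transition state and -0.43 e on O9.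

For the energies a convention is needed: energies are given in enthalpy at ωB97X-D3/def2-TZVP in the gas phase, unless something else is named, and a barrier is counted from the reactant as the data set optimised it. The energies at ωB97X-D3/def2-TZVP are those of the data set of Grambow, Pattanaik and Green; the set checked that the motion of the imaginary mode fits the bonds that change and reports no path followed down from the saddle point; bond orders, charges and any energy named at B3LYP-D3(BJ)/def2-SVP are ours, on the data set's geometries. The data set lists this step in the opposite direction: the side told here as the reactant is the one that it lists as the product, and the barrier told here is counted from the data set's own energies of the saddle point and of that side. The calculation gives a barrier of 52.2 kcal/mol in enthalpy at ωB97X-D3/def2-TZVP in the gas phase (above the reactant as the data set optimised it). For the balance of the two sides it gives a reaction energy of -50.4 kcal/mol in enthalpy at ωB97X-D3/def2-TZVP in the gas phase (between the two sides as the data set optimised them). The way back has, by the same calculation, a 102.6 kcal/mol reverse barrier in enthalpy at ωB97X-D3/def2-TZVP in the gas phase (above the product as the data set optimised it).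

The verdicts can now be taken item by item. On the breaking bond: the blind forecast of 1.88 Å for C2-O9 at the transition state was 0.06 Å too long, which counts as a hit. On the forming bond: the forecast of 2.08 Å for C2-C1 was 0.21 Å too long. On the character of the saddle point: the blind forecast that the transition state would be central holds: the transition state is central. On the height of the barrier: the blind forecast of 38.0 kcal/mol for the barrier in enthalpy at ωB97X-D3/def2-TZVP in the gas phase (above the reactant as the data set optimised it) was 14.2 kcal/mol too low.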